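Two bonds have to break and none has to form in `COC(=O)[C:5]1=[C:7](c2ccccc2OC)[O:3][C:6](=[O:8])[C:1]1=[O:4]>>COC(=O)[C:5]([C:7](c1ccccc1OC)=[O:3])=[C:1]=[O:4].[C-:6]#[O+:8]`: O3-C6 and C6-C1. The reactant `COC(=O)[C:5]1=[C:7](c2ccccc2OC)[O:3][C:6](=[O:8])[C:1]1=[O:4]` has a five-membered ring of C1, C5, C7, O3 and C6, and both bonds belong to C6, the ring carbon that carries O8. With both bonds gone, C6 leaves the ring with O8 as carbon monoxide, `[C-]#[O+]`. The remainder is the open chain `COC(=O)[C:5](=[C:1]=[O:4])[C:7](=[O:3])c1ccccc1OC`. The ester group stays on C5, and the aryl ring with its methoxy group stays on C7. The step drawn here, read from left to right, is a loss of carbon monoxide from a furan-2,3-dione to an alpha-oxoketene.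

The drawn structures also ask for changes among the bonds that stay. O3-C7 rises to a double bond. C1-C5 rises to a double bond. C5-C7 drops to a single bond. C6-O8 rises to a triple bond.

The saddle point of this step and the minima on both sides were optimised at B3LYP-D3(BJ)/def2-SVP. Every other level below is a single point on those geometries. Two questions are open. How high is the barrier at the level of the geometries? And how far does the number differ from one level to another?

Energies are given in electronic energy at B3LYP-D3(BJ)/def2-SVP in the gas phase, unless something else is named, and a barrier is counted from the reactant at its lowest located minimum. Starting from the ring, the calculation gives a barrier of 29.7 kcal/mol in electronic energy above the reactant at its lowest located minimum at B3LYP-D3(BJ)/def2-SVP in the gas phase. For the ring and its two products, the computed value is a reaction energy of 21.0 kcal/mol in electronic energy between the separate, relaxed molecules of the two sides at B3LYP-D3(BJ)/def2-SVP in the gas phase.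

The next question changes the basis set alone. What does B3LYP-D3(BJ)/def2-TZVP give for this saddle point? Here the calculation arrives at a barrier of 26.4 kcal/mol in electronic energy above the reactant at its lowest located minimum at B3LYP-D3(BJ)/def2-TZVP//B3LYP-D3(BJ)/def2-SVP in the gas phase. Set against B3LYP-D3(BJ)/def2-SVP, B3LYP-D3(BJ)/def2-TZVP//B3LYP-D3(BJ)/def2-SVP lowers the barrier, counted from the reactant at its lowest located minimum, by 3.3 kcal/mol, both in electronic energy in the gas phase. For the reaction, this single point yields a reaction energy of 14.4 kcal/mol in electronic energy between the separate, relaxed molecules of the two sides at B3LYP-D3(BJ)/def2-TZVP//B3LYP-D3(BJ)/def2-SVP in the gas phase.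

Now the basis set of the geometries stays and another functional takes over. What does PBE0-D3(BJ)/def2-SVP give? The saddle point has a barrier of 36.1 kcal/mol in electronic energy above the reactant at its lowest located minimum at PBE0-D3(BJ)/def2-SVP//B3LYP-D3(BJ)/def2-SVP in the gas phase. Set against B3LYP-D3(BJ)/def2-SVP, PBE0-D3(BJ)/def2-SVP//B3LYP-D3(BJ)/def2-SVP raises the barrier, counted from the reactant at its lowest located minimum, by 6.4 kcal/mol, both in electronic energy in the gas phase. The ring and its products come out with a reaction energy of 28.8 kcal/mol in electronic energy between the separate, relaxed molecules of the two sides at PBE0-D3(BJ)/def2-SVP//B3LYP-D3(BJ)/def2-SVP in the gas phase.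

Two levels remain, and each differs from the level of the geometries in both functional and basis set. What does M06-2X/6-31G(d) give? The computed result is a barrier of 31.0 kcal/mol in electronic energy above the reactant at its lowest located minimum at M06-2X/6-31G(d)//B3LYP-D3(BJ)/def2-SVP in the gas phase. Set against B3LYP-D3(BJ)/def2-SVP, M06-2X/6-31G(d)//B3LYP-D3(BJ)/def2-SVP raises the barrier, counted from the reactant at its lowest located minimum, by 1.3 kcal/mol, both in electronic energy in the gas phase. For the reaction there is a reaction energy of 18.2 kcal/mol in electronic energy between the separate, relaxed molecules of the two sides at M06-2X/6-31G(d)//B3LYP-D3(BJ)/def2-SVP in the gas phase.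

And ωB97X-D/6-311+G(d,p), the remaining level? This single point yields a barrier of 30.2 kcal/mol in electronic energy above the reactant at its lowest located minimum at ωB97X-D/6-311+G(d,p)//B3LYP-D3(BJ)/def2-SVP in the gas phase. Set against B3LYP-D3(BJ)/def2-SVP, ωB97X-D/6-311+G(d,p)//B3LYP-D3(BJ)/def2-SVP moves the barrier, counted from the reactant at its lowest located minimum, by 0.5 kcal/mol, which counts as about the same, both in electronic energy in the gas phase. The loss of carbon monoxide from the ring then stands at a reaction energy of 14.4 kcal/mol in electronic energy between the separate, relaxed molecules of the two sides at ωB97X-D/6-311+G(d,p)//B3LYP-D3(BJ)/def2-SVP in the gas phase.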